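Which way round does this azide add to this alkyne, and how high is the barrier each way?

That is a good question to take slowly, and the place to begin is the drawing: `N#CC[N:5]=[N+:1]=[N-:6].C[C:4]#[C:7]c1ccco1>>C[c:4]1[n:5](CC#N)[n:1][n:6][c:7]1-c1ccco1`. Look at the azide on its own, `N#CC[N:5]=[N+:1]=[N-:6]`. The cyanomethyl group sits on N5, N1 is the central nitrogen, and N6 is the bare terminal nitrogen. Now look at the alkyne, `C[C:4]#[C:7]c1ccco1`. A methyl group sits on C4, and a furyl ring sits on C7.

Each end of the azide has to find a carbon, so the two molecules can meet in two orientations. Two bonds form on either path. Either way the product has a five-membered ring of three nitrogens and two carbons. The same atoms take part on both paths, and only the pairing differs. On path 1, N5-C4 and N6-C7 form, and the product is `C[c:4]1[c:7](-c2ccco2)[n:6][n:1][n:5]1CC#N`. There the methyl group stands beside the nitrogen bearing the cyanomethyl group. On path 2, N5-C7 and N6-C4 form, and the product is `Cc1nnn(CC#N)c1-c1ccco1`. There the furyl ring has that place.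

Before any calculation, what could be guessed from these structures? The forecaster reasoned that the cyanomethyl group would pull electron density out of the azide and leave it as the electrophilic partner. It thought that donation from the furan would gather nucleophilic character on C4. It expected N6 to be the electrophilic end of the azide, which would pair N6 with C4 and N5 with C7. The forecaster expected that path 2 would have the lower barrier.

Unless the sentence names something else, read every energy as electronic energy at ωB97M-V/def2-TZVP on geometries from B3LYP-D3(BJ)/def2-SVP in the gas phase and every barrier as measured from the separated molecules. The blind forecast that path 2 would have the lower barrier does not hold: the barrier in electronic energy above the separated molecules at ωB97M-V/def2-TZVP//B3LYP-D3(BJ)/def2-SVP in the gas phase on path 1, 19.0 kcal/mol, and that on path 2, 18.4 kcal/mol, are about the same.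

Set the two barriers side by side now. The barrier in electronic energy above the separated molecules at ωB97M-V/def2-TZVP//B3LYP-D3(BJ)/def2-SVP in the gas phase of path 2 and that of path 1 lie 0.6 kcal/mol apart, which counts as about the same. On that gap, path 2 and path 1 lie too close to name a winner.

Next, let us look inside the two saddle points, where the new bonds are still forming. The charges are IAO charges and the bond orders are of Wiberg's kind, in the IAO basis, at B3LYP-D3(BJ)/def2-SVP. The transition state is early in both paths. Take the new bonds of the one ring closure: at the transition state of path 1, N6-C7 and N5-C4 are about equally far along. Then turn to the other pairing, where N6-C4 and N5-C7 are about equally far along at the transition state of path 2. The two paths are about the same in the mean share of their change in bond order that the two forming bonds have made, the charge on N5, the charge on N6 and the synchronicity, all at the transition state.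

The alkyne carbons remain to compare. Path 1 shows 0.01 e on C4 at the transition state of path 1 and -0.08 e on C7. Path 2 shows -0.05 e on C7 at the transition state of path 2 and -0.02 e on C4.

Now go to the far end of each path, where the ring is closed. There, the reaction energy in electronic energy between the separate, relaxed molecules of the two sides at ωB97M-V/def2-TZVP//B3LYP-D3(BJ)/def2-SVP in the gas phase on path 1, -74.5 kcal/mol, and that on path 2, -73.9 kcal/mol, are about the same.

One comparison is left, from the method that supplied the geometries: the barrier in electronic energy above the separated molecules at B3LYP-D3(BJ)/def2-SVP in the gas phase on path 2, 12.1 kcal/mol, is lower than that on path 1, 13.3 kcal/mol.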